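In `Fc1ccccc1[C:2]#[N+:9][S-:4].c1coc([C:6]#[CH:7])n1>>Fc1ccccc1-[c:2]1[n:9][s:4][c:6](-c2ncco2)[cH:7]1`, the carbon C2 of one molecule carries a benzene ring with a fluorine on the ring position next to the point of attachment, and the alkyne carbon C6 of the other carries an oxazole ring, joined through the ring carbon that lies between its oxygen and its nitrogen. The step drawn here, read from left to right, is a 1,3-dipolar cycloaddition of a nitrile sulfide to an alkyne.

The nitrile sulfide is `Fc1ccccc1[C:2]#[N+:9][S-:4]`. Its reacting atoms form a chain of three, C2, N9 and S4, with a triple bond between C2 and N9 and a single bond between N9 and S4. The formal charges stand on this chain: plus on N9, minus on S4. C2 has two bonding partners as drawn, the benzene ring and N9, and it bears no hydrogen.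

The alkyne is `[CH:7]#[C:6]c1ncco1`. Its triple bond joins C6 and C7. C7 is the terminal carbon and bears a hydrogen, while C6 bears the oxazole ring.

Two bonds form, C2-C7 and S4-C6. The carbon end of the chain meets the terminal alkyne carbon, and the sulfur end meets the alkyne carbon that bears the oxazole ring. N9 takes up no new bond and stays between C2 and S4. No bond breaks as drawn.

The product `Fc1ccccc1-[c:2]1[cH:7][c:6](-c2ncco2)[s:4][n:9]1` holds one new five-membered ring, made of sulfur, nitrogen and three carbons, and it carries no formal charges. C2-N9 and C7-C6, each a triple bond in its reactant, are now bonds of that ring. In it C2 bears the fluorinated benzene ring, C6 bears the oxazole ring, and C7 keeps its hydrogen.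

Counted from the separated molecules: electronic energies, gas phase, geometries from B3LYP-D3(BJ)/def2-SVP throughout. At B3LYP-D3(BJ)/def2-SVP this step's barrier is 4.6 kcal/mol, at B3LYP-D3(BJ)/def2-TZVP 7.6 kcal/mol: a move by +3.0 kcal/mol. The 298 steps of its class computed alike show +2.4 kcal/mol in the median for that change, eight of ten between +1.8 kcal/mol and +3.4 kcal/mol: this step lies inside that span. Add the class's median to a barrier at B3LYP-D3(BJ)/def2-SVP: in eight of ten or more of these steps the sum lay within 1.0 kcal/mol of the barrier at B3LYP-D3(BJ)/def2-TZVP; on a next step of the class allow for as much. On this step itself 4.6 kcal/mol with the median added gives 7.0 kcal/mol, 0.6 kcal/mol from the 7.6 kcal/mol at B3LYP-D3(BJ)/def2-TZVP: within that allowance.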